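Which bonds change between the labelled atoms in the reaction `CC(=O)[C:5]#[N+:6][N-:1]C.CCC[C:3]#[N:4]>>CCC[c:3]1[n:1](C)[n:6][c:5](C(C)=O)[n:4]1`, and what barrier does this step have?

The ring of atoms in which the bonds change counts five atoms at the saddle point: C5, N6 and N1 from `C[N-][N+]#CC(C)=O`, and C3 and N4 from `CCCC#N`. As drawn, from left to right, this step is a 1,3-dipolar cycloaddition of a nitrile imine to a nitrile.

The nitrile imine is an open chain of the three atoms C5, N6 and N1. C5 bears an acetyl group and is joined to N6 by a triple bond. N6 carries the formal positive charge, and N1, attached to N6 by a single bond, carries the formal negative charge and a methyl group. The nitrile is butanenitrile: N4 is a terminal atom joined by a triple bond to C3, and C3 bears a propyl group. Two bonds form: C5-N4 links the acetyl-bearing carbon to the nitrile nitrogen, and N1-C3 links the methylated nitrogen to the nitrile carbon. The triple bond C5-N6 drops to a double bond, and the triple bond N4-C3 drops to a double bond. The product `CCC[c:3]1[n:4][c:5](C(C)=O)[n:6][n:1]1C` is an uncharged triazole, whose new ring carries the acetyl group on C5, the propyl group on C3 and the methyl group on N1, while N4 and N6 bear no group.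

B3LYP-D3(BJ)/def2-SVP for energies, geometries and harmonic frequencies alike, ideal gases at 298.15 K and 1 atm each; in this class two molecules meet at the saddle point, and barriers count from the separated molecules. The Gibbs free energy of activation is the electronic barrier plus the changes in zero-point energy and thermal enthalpy, plus the entropy term, which is minus the temperature times the change in entropy. A correction of +13.4 kcal/mol leads from this step's barrier of 2.6 kcal/mol in electronic energy to 16.0 kcal/mol in free energy. Taken alone the entropy term amounts to +13.0 kcal/mol; joining two freely moving molecules into one unit at the saddle point trades translation and rotation for vibration. Counted over 39 of the class's steps, the correction has a median of +13.2 kcal/mol; the middle four fifths reach from +12.2 kcal/mol to +14.0 kcal/mol; the step told here lies inside that range. The rule to carry over: electronic barrier plus 13.2 kcal/mol gives the barrier in free energy, within 1.0 kcal/mol for at least four in five counted steps. On this step the rule predicts 15.8 kcal/mol, the calculation finds 16.0 kcal/mol, 0.2 kcal/mol away, inside the margin.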